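`N#C[C@@H:5]1[C:8](=O)[CH:2]=[C:7]1c1ccc(C(F)(F)F)cc1`

Let us start with what you can read straight off the drawing, before anyone computes a thing. You have a four-membered ring made of C5, C8, C2 and C7. C5 carries a cyano group and a hydrogen. Its neighbour C8 is the carbonyl carbon. C2 carries a hydrogen and shares the ring double bond with C7, and C7 carries a phenyl ring with a trifluoromethyl group at its para position. Here is the reaction as drawn: `N#C[C@@H:5]1[C:8](=O)[CH:2]=[C:7]1c1ccc(C(F)(F)F)cc1>>N#C/[CH:5]=[C:7](/c1ccc(C(F)(F)F)cc1)[CH:2]=[C:8]=O`. The step drawn here, read from left to right, is an electrocyclic ring opening of a cyclobutenone to a vinylketene.

What must change between the two sides? C8-C5 breaks. C8-C2 rises to a double bond, which gives the ketene carbon at C8. C7-C5 rises to a double bond, and C2-C7 drops to a single bond. The cyano group stays on C5, and the aryl group stays on C7.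

What would you forecast from these structures alone? The forecaster pictured a conrotatory twist of the two ring ends, with the cyano group turning in concert. That motion should make the step a single concerted event with no intermediate. The forecaster reasoned that C5 would take on partial radical or allylic character, and that the cyano group should delocalize it and lower the barrier. The forecaster thought the aryl group on C7 would change the height only slightly. The forecaster judged that the energies would be nearly balanced and the geometry intermediate between the two ends, so the transition state should be central.

With that in mind, walk along the path from the left-hand side. Barriers are counted from the minimum at the reactant end of the path; unless something else is named they are given in electronic energy, in the gas phase, at B3LYP-D3(BJ)/def2-SVP. The bond orders are of Wiberg's kind, in the IAO basis. Keep your eye on C8-C5: at 4% of the stretch of the path in which the bonds change the electronic energy at B3LYP-D3(BJ)/def2-SVP in the gas phase is 8.4 kcal/mol above the minimum at the reactant end of the path, with C8-C5 at 1.67 Å (bond order 0.80).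

Where does the transition state lie? The transition state lies at 57% of the stretch of the path in which the bonds change. The blind forecast that the transition state would be central does not hold: judged by how far the bond changes have come, the transition state is late. Go back to C8-C5 at that saddle point: at 57% of the stretch of the path in which the bonds change the electronic energy at B3LYP-D3(BJ)/def2-SVP in the gas phase is 21.2 kcal/mol above the minimum at the reactant end of the path, with C8-C5 at 2.16 Å (bond order 0.37). The point at 57% of that stretch is not the path's end: its energy stands 27.1 kcal/mol above the minimum at the product end of the path. The calculation gives a reaction energy in electronic energy between the minima at the two ends of the path at B3LYP-D3(BJ)/def2-SVP in the gas phase that comes to -5.9 kcal/mol. At this level, the step runs further downhill than the near balance of energies that the forecaster expected.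

How high is the barrier, then? The climb comes out as a barrier of 21.2 kcal/mol in electronic energy above the minimum at the reactant end of the path at B3LYP-D3(BJ)/def2-SVP in the gas phase, and right beside it stands a barrier of 24.1 kcal/mol in electronic energy above the minimum at the reactant end of the path at ωB97M-V/def2-TZVP//B3LYP-D3(BJ)/def2-SVP in the gas phase. On the height, the blind forecast of 26.0 kcal/mol for the barrier in electronic energy above the minimum at the reactant end of the path at B3LYP-D3(BJ)/def2-SVP in the gas phase lies 4.8 kcal/mol over the calculated value.

And the shape of the path? The blind forecast that the path would run in one stage holds: the path runs in one stage.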